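The forecaster thought first of a ring contraction, a carbon shifting from one side of an imine to the other. Let us put the two drawings on the board, `C=[C:6]1[N:7]=[CH:3]C[C:2]1=C` on the left and `C=[C:6]=[N:7][CH:3]1C[C:2]1=C` on the right. In the reactant we have a ring of five atoms, and both C2 and C6 carry an exocyclic methylene group. In the product C2 sits in a ring of three atoms. Between the two drawings C6-C2 breaks and C2-C3 forms. The reacting atoms C2, C3, N7 and C6 make up a ring of four atoms at the saddle point.

Now the reasoning from the drawings alone. The forecaster reasoned that the small ring and the cumulated unit would make the product the costlier side. It therefore expected a transition state that would look like the product. The forecaster pictured the old bond as largely broken there, and it thought that the new bond would be fairly short. It expected the new bond to be somewhat shorter than the breaking one. The forecaster argued that carbon shifts of this kind should have high barriers, and that building the small ring would push this one up. It thought that allylic stabilisation of the migrating carbon would take something off again (a mistaken premise, since C2 is vinylic, not allylic), and that the methylene group on C6 should help the growing cumulene.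

We turn to the calculation, geometry first. The saddle point shows lengths of 1.69 Å for C2-C3 and 1.95 Å for C6-C2 at the transition state. For the electronic side we need a convention: bond orders are Wiberg bond orders in the IAO basis and charges are IAO charges, at B3LYP-D3(BJ)/def2-SVP on the data set's geometries. With that in hand, the calculation gives a C2-C3 bond order of 0.65 at the transition state and a C6-C2 bond order of 0.45. The two bonds to nitrogen come with a C6-N7 bond order of 1.58 and a C3-N7 bond order of 1.20. On how far things have come: on average the two forming and breaking bonds stand at 61% of their change in bond order.

Next we ask how high the saddle point stands. A word on conventions: energies are given in electronic energy at B3LYP-D3/TZVP in the gas phase, unless something else is named, and a barrier is counted from the reactant as the data set optimised it on its own. Bond orders and charges are ours, at B3LYP-D3(BJ)/def2-SVP on the geometries of the RGD1 data set; the energies are that set's own, at B3LYP-D3/TZVP; the set assigned the saddle point to this reaction with a trained classifier, and it reports no path followed from it at a DFT level. The calculation gives a barrier in electronic energy at B3LYP-D3/TZVP in the gas phase (above the reactant as the data set optimised it on its own) that comes to 97.3 kcal/mol. For the balance of the two sides it gives a 43.8 kcal/mol reaction energy in electronic energy at B3LYP-D3/TZVP in the gas phase (between the molecules of the two sides, each as the data set optimised it on its own). For the way back we find a reverse barrier in electronic energy at B3LYP-D3/TZVP in the gas phase (above the product as the data set optimised it on its own) that comes to 53.5 kcal/mol.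

We go through the items one by one. On the position of the transition state: the blind forecast that the transition state would be late holds: the transition state is late. On the forming bond: the blind forecast of 2.05 Å for C2-C3 at the transition state was 0.36 Å too long. On the breaking bond: the forecast of 2.15 Å for C6-C2 was 0.20 Å too long. On the height of the barrier: the blind forecast of 48.0 kcal/mol for the barrier in electronic energy at B3LYP-D3/TZVP in the gas phase (above the reactant as the data set optimised it on its own) was 49.3 kcal/mol too low.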